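`N#C[C:10]1=[C:11](C#N)[C@@H:8]2[CH2:6][CH2:1][C@H:7]1[CH:9]=[C:3]2OC(F)(F)F`

The bonds to be broken and made are C8-C6, C7-C1 and C1-C6, along with six bonds of the ring through C7 and C8, in this reaction: `N#C[C:10]1=[C:11](C#N)[C@@H:8]2[CH2:6][CH2:1][C@H:7]1[CH:9]=[C:3]2OC(F)(F)F>>N#C[c:10]1[c:11](C#N)[cH:8][c:3](OC(F)(F)F)[cH:9][cH:7]1.[CH2:6]=[CH2:1]`.

The step drawn here, read from left to right, is a retro-Diels-Alder loss of an alkene from a bicyclooctadiene to an arene.

What is the reactant? It is a cage of eight ring carbons with two bridgeheads, C7 and C8, each bearing one hydrogen. Three two-carbon bridges join them: the double bond C11-C10, the double bond C9-C3, and the saturated pair C1 and C6. Any two of the bridges make a six-membered ring with the bridgeheads.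

What sits at the reacting atoms? C10 and C11 each carry a cyano group. C3 carries a trifluoromethoxy group through its oxygen, and C9 carries one hydrogen. C1 and C6 are methylene carbons with two hydrogens each. No bond inside the cyano groups or the trifluoromethoxy group is among those that change.

Which bonds break? C8-C6 breaks and C7-C1 breaks: two single bonds, one at each bridgehead. Both belong to the saturated bridge, and with them that bridge is cut from the cage. No bond forms between atoms that are apart in the reactant. C1-C6, single in the reactant, rises to a double bond.

What changes in the ring of C7, C10, C11, C8, C3 and C9? C8-C11, C8-C3, C10-C7 and C7-C9, single in the reactant, gain double-bond character. C11-C10 and C9-C3, double in the reactant, give up double-bond character in the same step.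

What comes out? The new ring is the benzene ring of `N#C[c:10]1[cH:7][cH:9][c:3](OC(F)(F)F)[cH:8][c:11]1C#N`, with the cyano groups side by side on C10 and C11, the trifluoromethoxy group on C3, and one hydrogen each on C7, C8 and C9. The second product, `[CH2:6]=[CH2:1]`, is ethene, with C1 and C6 as its two methylene ends.

B3LYP-D3(BJ)/def2-SVP for energies, geometries and harmonic frequencies alike, an ideal gas at 298.15 K and 1 atm; in this class one molecule passes through the saddle point, and barriers count from the reactant at its lowest located minimum. From electronic to Gibbs free energy a barrier adds three changes: zero-point energy, thermal enthalpy, and entropy times minus the temperature. In electronic energy 30.6 kcal/mol, in free energy 27.4 kcal/mol: this reaction's correction comes to -3.2 kcal/mol. The entropy term alone comes to -0.6 kcal/mol: a single molecule keeps its translation and nearly all its rotation on the way to the saddle point. 113 reactions of the class are counted: their median correction is -3.0 kcal/mol, and four of five run from -3.4 kcal/mol to -2.7 kcal/mol; here it lies inside that range. Taking 3.0 kcal/mol off the electronic barrier of each of these reactions gave the one in free energy to within 0.4 kcal/mol in at least four cases in five: the margin to keep. What the median correction gives here, 27.6 kcal/mol, misses the computed 27.4 kcal/mol by 0.2 kcal/mol: inside the margin.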